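`C/[N:7]=[C:3](\C)[O:6][C:8](=O)c1ccoc1`

A methyl group sits on N7, another methyl group sits on C3, and a furan ring stands next to C8 in the step `C/[N:7]=[C:3](\C)[O:6][C:8](=O)c1ccoc1>>C[N:7]([C:3](C)=[O:6])[C:8](=O)c1ccoc1`. The step drawn here, read from left to right, is a Mumm rearrangement. One molecule stands on each side, and neither carries a formal charge. On the left, `C/[N:7]=[C:3](\C)[O:6][C:8](=O)c1ccoc1` is an isoimide. N7 and C3 are joined by a double bond, and O6 bridges C3 and C8. C8 is a carbonyl carbon, and it bears the furan ring through a ring carbon that has no bond to the ring oxygen. The four reacting atoms make an open chain: N7, C3, O6, C8. On the right, `C[C:3](=[O:6])[N:7](C)[C:8](=O)c1ccoc1` is an imide. N7 now bears three carbon groups: its methyl group, the acetyl group through C3, and the furan-bearing carbonyl group through C8. The new bond on the product side is N7-C8. The bond that is gone is O6-C8. C3-N7 drops to a single bond. C3-O6 rises to a double bond, and O6 is then the carbonyl oxygen of the acetyl group. O6 has two bonded neighbours on the left and one on the right. N7 has two bonded neighbours on the left and three on the right.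

Each reaction energy is the difference between the reactant and the product, each at its lowest located minimum: what the product side has, less what the reactant side has; energies, geometries and harmonic frequencies alike come from B3LYP-D3(BJ)/def2-SVP, gas phase; the class is one in which one molecule becomes another. This step's reaction energy is -16.4 kcal/mol in electronic energy and -15.4 kcal/mol with zero-point energy: a correction of +1.0 kcal/mol. The correction is a change in zero-point energy, the energy that every vibration keeps even at absolute zero: as many molecules leave as entered, and what changes is how stiff the vibrations are. Leaving the class aside and counting all 14,077 computed steps in which one molecule becomes another, none larger than 26 non-hydrogen atoms, the corrections have their median at 0.0 kcal/mol; -0.9 kcal/mol to +1.8 kcal/mol holds four in five; a step of an unknown class can go by its electronic reaction energy alone, give or take 1.8 kcal/mol. In this class by itself 147 steps are counted: a median correction of +0.9 kcal/mol, with four in five from +0.4 kcal/mol to +1.1 kcal/mol; the step told here stands inside that range. With the class known, add 0.9 kcal/mol to a further step's electronic reaction energy to get the one with zero-point energy, with a margin of 0.5 kcal/mol, that range's farthest reach from its median; a margin here is on the correction alone, not on the reaction energy's own accuracy. This step by the coarser rule: -16.4 kcal/mol unchanged, against -15.4 kcal/mol from the calculation, a gap of 1.0 kcal/mol, inside that rule's margin of 1.8 kcal/mol. By the class's median, -16.4 kcal/mol plus 0.9 kcal/mol, the estimate for this step is -15.5 kcal/mol: a gap of 0.1 kcal/mol to the computed -15.4 kcal/mol, inside the class's margin of 0.5 kcal/mol; of the two the class's rule lands nearer.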